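Look at what sits on the atoms of the ring in `C=[C:3]1[O:5][C:1](=O)[C@:6]1(C)c1ccncc1>>C=[C:3]=[O:5].C[C:6](c1ccncc1)=[C:1]=O`. As drawn, from left to right, this step is a [2+2] cycloreversion of a 4-alkylidene beta-lactone to two ketenes. The reactant holds one four-membered ring of three carbons and one oxygen. C6 is a stereocentre that bears four carbons: a methyl group, a pyridine ring joined through the carbon opposite the ring nitrogen, and its two neighbours in the ring, C1 and C3. C1 is the carbonyl carbon of the ester group in the ring, with its doubly bonded oxygen outside the ring and single bonds to O5 and C6. C3 carries no hydrogen; it has a double bond to a methylene end outside the ring and single bonds to O5 and C6. O5 links C1 and C3. Two bonds break, on opposite sides of the ring: C6-C3 and C1-O5. The other two ring bonds stay in place, and C6-C1 and O5-C3 each rise to a double bond. The methyl group, the pyridine ring, the methylene end and the carbonyl oxygen all stay where they are drawn. The ring is gone, and two molecules stand apart. One is `C=[C:3]=[O:5]`, in which C3 has double bonds to the methylene end and to O5. The other is `C[C:6](=[C:1]=O)c1ccncc1`, in which C1 has double bonds to C6 and to its oxygen, and C6 bears the methyl group and the pyridine ring and is no longer a stereocentre. The geometries come from B3LYP-D3(BJ)/def2-SVP; the barriers, electronic energies in the gas phase, count from the reactant at its lowest located minimum. This step's barrier is 49.6 kcal/mol at B3LYP/def2-SVP and 48.0 kcal/mol at B3LYP-D3(BJ)/def2-SVP: it moves by -1.6 kcal/mol. That move has a median of -1.3 kcal/mol in its class (42 steps computed alike) and runs from -1.9 kcal/mol to -1.0 kcal/mol in eight of ten: this step lies inside that span. For a next step of this class computed alike: add the class's median to the barrier at B3LYP/def2-SVP and allow for 0.6 kcal/mol: in eight of ten or more of these steps the sum lay that near the barrier at B3LYP-D3(BJ)/def2-SVP. For this step too the sum came within the allowance: 48.3 kcal/mol, 0.3 kcal/mol from its barrier at B3LYP-D3(BJ)/def2-SVP; with nothing added the two barriers lie 1.6 kcal/mol apart; this step is one of the 42 steps counted.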